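`C=C/[CH:4]=[CH:8]\[CH:7]=[CH:6]/[CH2:5]c1ccc(F)cc1>>C=C[CH2:4]/[CH:8]=[CH:7]\[CH:6]=[CH:5]\c1ccc(F)cc1`

`C=C/[CH:4]=[CH:8]\[CH:7]=[CH:6]/[CH2:5]F>>C=C[CH2:4]/[CH:8]=[CH:7]\[CH:6]=[CH:5]\F`

The pair shown is made of two reactions of a single class: from left to right as drawn, a [1,5]-sigmatropic hydrogen shift each time.

The 4-fluorophenyl member and the fluoro member share one open chain of seven carbon atoms, which runs from a methylene end through C4, C8, C7 and C6 to C5. On the left-hand side of each reaction, C5 is the saturated end of the chain: it carries H5, a second hydrogen and the varied group, and double bonds join C4 to C8 and C6 to C7. On the right-hand side, the former H5 stands on C4, a saturated carbon between the vinyl group and the rest of the chain, and C5 carries the varied group and one hydrogen. The right-hand side has the H5-C4 bond, which the left-hand side lacks, and the H5-C5 bond is gone. C5-C6 and C7-C8 rise to double bonds; C6-C7 and C8-C4 drop to single bonds. The one group that changes is the substituent on C5: a benzene ring bound through a ring carbon, with fluorine at the opposite ring position, in the 4-fluorophenyl member, and a single fluorine atom in the fluoro member. On each side it sits directly on C5, an atom whose bonds change, and four chain bonds separate C5 from C4.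

Lower means further towards the negative; at 1.0 kcal/mol or less apart, two reaction energies are too close to call; one definition serves both members: right-hand side less left-hand side, taken between the reactant and the product, each at its lowest located minimum; the reaction energies compared are electronic ones, from the single level B3LYP-D3(BJ)/def2-SVP; in the solvent model no structure is relaxed again: reactants and products stand as optimised in the gas phase.

The 4-fluorophenyl member's reaction energy in the gas phase amounts to 0.8 kcal/mol, the fluoro member's to 3.5 kcal/mol; the 4-fluorophenyl member's reaction energy is the lower of the two, by 2.7 kcal/mol.

Taken in a conductor-like polarizable continuum model of toluene, the reaction energy is 0.8 kcal/mol in the 4-fluorophenyl member's case and 3.9 kcal/mol in the fluoro member's; the difference comes to 3.1 kcal/mol, and the lower value belongs to the 4-fluorophenyl member.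

Subtracting the 4-fluorophenyl member's reaction energy from the fluoro member's gives the energy of a formal exchange: the fluoro member's reaction forwards, the 4-fluorophenyl member's backwards.

The step from the gas phase to the conductor-like model of toluene changes the reaction energy of the 4-fluorophenyl member by 0.0 kcal/mol and that of the fluoro member by +0.4 kcal/mol; the difference was +2.7 kcal/mol and becomes +3.1 kcal/mol: a change of 0.4 kcal/mol.

For this class the count runs over 146 pairs, which draw on 105 reactions: one reaction energy shifts by 0.2 kcal/mol and a pair's difference by 0.2 kcal/mol (median sizes); in eight pairs out of ten the difference changes by 0.4 kcal/mol at most; ranking is possible in the gas phase for 81 pairs: in the conductor-like model of toluene the ranking comes out the same in 71, opposite in none, too close to call in 10; this pair is part of that count.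

Looking ahead to the next pair of this class, the difference in the gas phase serves as the estimate in the conductor-like model of toluene, to within 0.4 kcal/mol eight times out of ten; the lower member stays the lower in 71 of 81 pairs that can be ranked; single reaction energies are shifted no more than differences in this class: 0.2 kcal/mol against 0.2 kcal/mol in the median; agreement between the two settings is counted; the accuracy of the continuum model is a separate matter.

The rule, applied to this pair, misses by 0.4 kcal/mol, within the 0.4 kcal/mol allowed; and the 4-fluorophenyl member keeps the lower reaction energy from the gas phase to the conductor-like model of toluene.

How often such an estimate holds was counted on some computed cases of the class; for further cases it may hold less often.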